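`C/[N:4]=[C:6](\C)C[O:5][C:3]#N`

Four atoms carry the whole change at the saddle point: N4, C6, O5 and C3 form a ring of four atoms there. The starting material is `C/[N:4]=[C:6](\C)C[O:5][C:3]#N`. In it N4 is doubly bonded to C6, a methylene group links C6 to O5, and O5 holds the cyano carbon C3. The product is `C[N:4]([C:3]#N)[C@:6]1(C)C[O:5]1`, with the cyano group now on nitrogen and a three-membered ring of carbon, carbon and oxygen.

Reading one structure against the other gives the list of changes. N4-C3 forms. C6-O5 forms and closes the small ring. O5-C3 breaks. C6-N4 drops to a single bond. The cyano group is handed from oxygen to nitrogen while the oxygen it leaves takes hold of the carbon next to that nitrogen, all in the same step.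

What does such a tight exchange cost, and how does the answer depend on the level at which the energy is taken? A word on conventions: unless something else is named, an energy here is an electronic energy at B3LYP-D3(BJ)/def2-SVP in the gas phase, and a barrier is counted from the minimum at the reactant end of the path. The saddle point and the minima on either side of it were optimised at that level, and every other level is a single point on those structures.

For this step the calculation finds a 46.2 kcal/mol barrier in electronic energy above the minimum at the reactant end of the path at B3LYP-D3(BJ)/def2-SVP in the gas phase. The two ends of the path are separated by a reaction energy in electronic energy between the minima at the two ends of the path at B3LYP-D3(BJ)/def2-SVP in the gas phase that comes to 2.7 kcal/mol.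

What comes out when the dispersion correction is left off? The answer is a 47.6 kcal/mol barrier in electronic energy above the minimum at the reactant end of the path at B3LYP/def2-SVP//B3LYP-D3(BJ)/def2-SVP in the gas phase. Against the geometry's own level, going from B3LYP-D3(BJ)/def2-SVP to B3LYP/def2-SVP//B3LYP-D3(BJ)/def2-SVP, in electronic energy in the gas phase, raises the barrier, counted from the minimum at the reactant end of the path, by 1.3 kcal/mol. Between starting material and product this level has a reaction energy in electronic energy between the minima at the two ends of the path at B3LYP/def2-SVP//B3LYP-D3(BJ)/def2-SVP in the gas phase that comes to 3.3 kcal/mol.

And with another functional and another basis set? Here the step shows a 48.2 kcal/mol barrier in electronic energy above the minimum at the reactant end of the path at ωB97M-V/def2-TZVP//B3LYP-D3(BJ)/def2-SVP in the gas phase. The product end comes with a reaction energy in electronic energy between the minima at the two ends of the path at ωB97M-V/def2-TZVP//B3LYP-D3(BJ)/def2-SVP in the gas phase that comes to 0.8 kcal/mol. As for the barrier, going from B3LYP-D3(BJ)/def2-SVP to ωB97M-V/def2-TZVP//B3LYP-D3(BJ)/def2-SVP, in electronic energy in the gas phase, raises the barrier, counted from the minimum at the reactant end of the path, by 2.0 kcal/mol.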